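`COc1cccc([C:9]2=[CH:8][CH2:7]O[CH2:4]2)c1`

The bonds H7-H4, H7-C7 and C4-H4 are the ones to be made and broken in `COc1cccc([C:9]2=[CH:8][CH2:7]O[CH2:4]2)c1>>COc1cccc(-[c:9]2[cH:8][cH:7]o[cH:4]2)c1.[H][H]`. Of these, H7-H4 forms, while H7-C7 and C4-H4 break. The reactant is a dihydrofuran: a five-membered ring of four carbons and one oxygen, with one carbon-carbon double bond and a methoxyphenyl group on one of the two alkene carbons. The products are a furan that carries the same methoxyphenyl group and a molecule of dihydrogen. The step drawn here, read from left to right, is a loss of dihydrogen from a five-membered ring (a 1,4-elimination across the ring).

A walk round the ring of the reactant, starting at the carbon that bears the aryl group, passes C9, C8, C7, the ring oxygen and C4, and then returns to C9. C9 and C8 are the two alkene carbons. C9 bears the aryl group and has no hydrogen, and C8 bears one hydrogen, which stays in place through the step. C7 and C4 are the two methylene carbons, and each is bonded to the ring oxygen. C7 is also bonded to C8, and C4 is also bonded to C9. The two reacting carbons therefore have the same oxygen as a neighbour and differ in their carbon neighbour: C4 stands next to the carbon with the aryl group, C7 next to the carbon with the hydrogen. C7 gives up H7 and C4 gives up H4, and each of them retains its other hydrogen. H7 and H4 start on different carbons and end bonded to each other in one molecule. The ring oxygen retains both of its bonds to carbon, so the ring stays closed. Within the ring, as the product is drawn in its Kekulé form, C7-C8 rises to a double bond, C9-C4 rises to a double bond, and C8-C9 drops to a single bond, all in the same step. The aryl group remains on C9 by its single bond. The methoxy group stands on the benzene ring, meta to the carbon bonded to C9.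

Counted from the minimum at the reactant end of the path, the energies are electronic, at B3LYP-D3(BJ)/def2-SVP in the gas phase; how far a bond has come is measured by the share made of its change in Wiberg bond order from end to end of the path. The step has a barrier of 51.3 kcal/mol and a reaction energy of +12.7 kcal/mol. The saddle point has H7-H4 at 1.06 Å (bond order 0.42), H7-C7 at 1.52 Å (bond order 0.45) and C4-H4 at 1.50 Å (bond order 0.47). The 128 steps of its class, computed alike, have a median of 47% for how far the three forming and breaking bonds have come at the saddle point, and eight of ten lie between 45% and 55%; here it is 48% on the mean: this step lies inside that span. Of these steps the half with a reaction energy of +10.1 kcal/mol or under has its saddle points at a median of 45%, the other half at 48%: in this class the bonds have come less far at the saddle points of the less uphill steps; this step is of the more uphill half. Beside two other classes computed alike, from the most downhill on, each with its median reaction energy and the median of how far the bonds have come at its saddle points: a 1,3-dipolar cycloaddition of a nitrile sulfide to an alkene, 410 steps: -33.6 kcal/mol, 27%; a transfer of two hydrogens from an amine borane to a carbonyl group, 97 steps: -15.3 kcal/mol, 38%; this step's class, 128 steps: +10.1 kcal/mol, 47%. On a next step of this step's class allow for 8 points to either side of the class's median: eight of ten or more of its steps lie within that; less far the less uphill that next step is. At the more reliable ωB97M-V/def2-TZVP the median reaction energy for the 1,3-dipolar cycloaddition of a nitrile sulfide to an alkene would be about -44 kcal/mol in place of -33.6 kcal/mol.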